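Two bonds are made or broken in `C1c2[c:5]([O-:2])cc(c(C(=O)C)c2OC(C=1)(C)C)OC.C[CH2:4][Br:3]>>C[CH2:4][O:2][c:5]1c2c(c(C(C)=O)c(c1)OC)OC(C)(C=C2)C.[Br-:3]`: O2-C4 forms and C4-Br3 breaks. The drawing shows a substitution of halide by an aryloxide. O2 is the negatively charged oxygen on the ring carbon C5, and C4 is the methylene carbon of the bromoethane, carrying a methyl group and the bromine. One ring neighbour of C5 carries a hydrogen, and the other belongs to the fused ring. The ring carbon opposite C5 carries the acetyl group, and a methoxy group stands beside it. On the reacting carbon C4, the only carbon group is that methyl.

What stands open? How close are O2 and C4 in the transition state, how stretched is C4-Br3, and what angle do the oxygen, the carbon and the bromine make? As reference lengths, the calculation shows a C4-Br3 length of 1.98 Å at the path's reactant end and O2-C4 measuring 1.44 Å at the path's product end. The saddle point shows lengths of 2.06 Å for O2-C4 and 2.42 Å for C4-Br3 in the transition structure, with O2-C4-Br3 at 165° in the transition state.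

How far has each bond changed there? For these numbers, Wiberg bond orders and charges were taken from GFN2-xTB. The two reacting bonds show a bond order of 0.32 for O2-C4 at the saddle and a bond order of 0.53 for C4-Br3. The oxygen's bond to the ring shows a bond order of 1.37 for C5-O2.

Which partner gives electrons? The substrate has given up charge at the transition state, and the bromoethane has taken up charge at the saddle point.

Now the energies. Both energies and geometries were produced by a neural network potential named OrbMol v2. One note on the numbers that come next: numbers mean gas-phase free energy (Grimme's treatment of low modes, 1 atm and 298 K), counted from the separate molecules, except where stated. How high is the step? The computation returns a 17.2 kcal/mol barrier. And the balance of the step? It comes out as a -3.9 kcal/mol reaction energy between the isolated, relaxed molecules of both sides. The path began from one starting conformer. The potential was built to copy ωB97M-V in def2-TZVPD.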